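Two bonds have to be made in `COC(=O)[C:6](C(C)=O)=[N+:3]=[N-:7].C[C:1]#[C:2]c1ccco1>>COC(=O)[C@:6]1(C(C)=O)[N:3]=[N:7][C:2](c2ccco2)=[C:1]1C`: C6-C1 and N7-C2. Nothing breaks outright in the drawing. C1-C2 is triple on the left and double on the right, and C6-N3 drops to a single bond.

C6 carries the ester group and the acetyl group, and N3 and N7 are the two nitrogens of the diazo unit, with N7 at its outer end. C1 bears the methyl group, and C2 bears the furan ring. With C6 joined to C1 and N7 joined to C2, a ring of five atoms closes in the product, built from C6, N3, N7, C2 and C1. In the product C6 holds four single bonds, to the ester carbon, the acetyl carbon, N3 and C1. The furan ring and the two carbonyl groups stand as drawn on both sides.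

The step drawn here, read from left to right, is a 1,3-dipolar cycloaddition of a diazo compound to an alkyne.

Where does the path rest in the calculation? The saddle point and the minima on both sides were optimised at B3LYP-D3(BJ)/def2-SVP. The reacting atoms form a ring of five atoms at that saddle point. Every other level here is a single point on those geometries.

How high is the barrier at the geometry's own level? Here the level is B3LYP-D3(BJ)/def2-SVP in the gas phase, energies are told in electronic energy and a barrier is measured from the separated molecules, save where something else is named. The calculation finds an 18.7 kcal/mol barrier in electronic energy above the separated molecules at B3LYP-D3(BJ)/def2-SVP in the gas phase. And what separates the two sides of the drawn step? The step carries a -41.3 kcal/mol reaction energy in electronic energy between the separate, relaxed molecules of the two sides at B3LYP-D3(BJ)/def2-SVP in the gas phase.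

What does M06-2X/def2-TZVP make of the same saddle point? Single points there yield a 27.8 kcal/mol barrier in electronic energy above the separated molecules at M06-2X/def2-TZVP//B3LYP-D3(BJ)/def2-SVP in the gas phase. Going from B3LYP-D3(BJ)/def2-SVP to M06-2X/def2-TZVP//B3LYP-D3(BJ)/def2-SVP, in electronic energy in the gas phase, raises the barrier, counted from the separated molecules, by 9.1 kcal/mol. And the two sides of the step? The drawn step now carries a -35.5 kcal/mol reaction energy in electronic energy between the separate, relaxed molecules of the two sides at M06-2X/def2-TZVP//B3LYP-D3(BJ)/def2-SVP in the gas phase.

What remains is ωB97M-V/def2-TZVP. What barrier comes from its single points? They yield a 25.2 kcal/mol barrier in electronic energy above the separated molecules at ωB97M-V/def2-TZVP//B3LYP-D3(BJ)/def2-SVP in the gas phase. Going from B3LYP-D3(BJ)/def2-SVP to ωB97M-V/def2-TZVP//B3LYP-D3(BJ)/def2-SVP, in electronic energy in the gas phase, raises the barrier, counted from the separated molecules, by 6.5 kcal/mol. For the two sides of the step, the last single points give a -41.9 kcal/mol reaction energy in electronic energy between the separate, relaxed molecules of the two sides at ωB97M-V/def2-TZVP//B3LYP-D3(BJ)/def2-SVP in the gas phase.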